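One bond has to be made and one broken in `CC(C)[C:8](=O)[C@:7]1(C)[CH:9]=[CH:3][CH:1]=[CH:5]1>>CC(C)[C:8](=O)[C@H:9]1[C:7](C)=[CH:5][CH:1]=[CH:3]1`: C8-C9 forms and C8-C7 breaks. As drawn, from left to right, this step is a [1,5]-sigmatropic shift of an acyl group around a cyclopentadiene ring.

What is the molecule on the left? `CC(C)[C:8](=O)[C:7]1(C)[CH:9]=[CH:3][CH:1]=[CH:5]1` is a ketone. Its carbonyl carbon, C8, carries an isopropyl group on one side and the ring atom C7 on the other. The ring has five carbon atoms. Going round it, they read C7, C9, C3, C1, C5, and the ring closes back on C7. Double bonds are drawn between C9 and C3 and between C1 and C5. C7 is the one saturated ring atom, and it bears the methyl group as well as the acyl group.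

What is the molecule on the right? `C[C:7]1=[CH:5][CH:1]=[CH:3][C@H:9]1[C:8](=O)C(C)C` is again a ketone with an isopropyl group on its carbonyl carbon, and again it holds a five-membered carbon ring. The acyl group now stands on C9, the ring neighbour of C7. C9 is now the saturated ring atom and bears a hydrogen beside C8. C7 keeps its methyl group and has lost the acyl group.

What becomes of the remaining ring bonds? C7-C5 rises to a double bond and C3-C1 rises to a double bond. C9-C3 drops to a single bond and C1-C5 drops to a single bond. Every hydrogen stays on the atom that bears it on the left, so no hydrogen shifts in this step.

What stands at the reacting atoms? C8 carries its carbonyl oxygen and its isopropyl group on both sides of the arrow, and these two groups travel with it. C7, the atom it leaves, bears the methyl group. C9, the atom it reaches, bears one hydrogen. C3, C1 and C5 each bear one hydrogen as well, and C5 is the other ring neighbour of C7.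

Where on the path from left to right does the saddle point of this shift lie?

At B3LYP-D3(BJ)/def2-SVP in the gas phase: electronic energies, counted from the minimum at the reactant end of the path; a bond's progress is the share made of its change in Wiberg bond order between the path's two ends. 18.4 kcal/mol up to the saddle point, -2.7 kcal/mol from end to end of the path. At the saddle point C8-C9 measures 1.93 Å (bond order 0.41) and C8-C7 measures 1.94 Å (bond order 0.41). 49%: so far, on the mean, the two forming and breaking bonds have come at the saddle point; over 97 steps of the class, computed alike, the median is 50%, and the middle eight tenths run from 48% to 52%: this step lies at the lower edge of that span, within a point of its end. Halved at the median of their reaction energies, -1.7 kcal/mol, these steps show a median of 49% at the saddle points of the half with the lower reaction energies and of 50% in the other half: within a point of each other: in this class the two halves do not part; this step is of the half with the lower reaction energies. Three classes, computed alike and ordered by their median reaction energies, each with that median and, behind it, the median of how far the bonds have come at its saddle points: a 1,3-dipolar cycloaddition of an azomethine ylide to an alkyne, 123 steps: -67.2 kcal/mol, 21%; a 4 pi electrocyclic ring closure of a pentadienyl cation, 55 steps: -19.9 kcal/mol, 29%; this step's class, 97 steps: -1.7 kcal/mol, 50%. On a next step of this step's class allow for 2 points to either side of the class's median: eight of ten or more of its steps lie within that.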